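`COC(=O)[CH:3]=[N+:1]=[N-:2].CC(=O)N(C)C[C:9]#[CH:7]`

On the diazo partner, C3 carries a hydrogen and the ester group and is bonded to N1, which links on to the terminal nitrogen N2. As drawn, N1 has a positive and N2 a negative formal charge. On the alkyne, C7 is the terminal carbon and bears a hydrogen, whereas C9 bears the methylene group that ties the triple bond to the amide nitrogen. The reaction as drawn is `COC(=O)[CH:3]=[N+:1]=[N-:2].CC(=O)N(C)C[C:9]#[CH:7]>>COC(=O)[C@@H:3]1[N:1]=[N:2][CH:7]=[C:9]1CN(C)C(C)=O`. The step drawn here, read from left to right, is a 1,3-dipolar cycloaddition of a diazo compound to an alkyne. Two bonds form, C3-C9 and N2-C7, and they close a ring of five atoms. C3-N1 drops to a single bond, and C9-C7 goes from a triple to a double bond in the drawing. C3 becomes a saturated ring carbon that still carries its hydrogen and the ester group. At the saddle point of the calculation the carbonyl group on C3 stands s-trans.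

From these structures the forecaster reasoned that the ester on C3 would lower the filled orbital of the diazo compound and slow the addition somewhat. The forecaster judged that the methylene on C9 would be a weak donor and would change little. The forecaster reasoned that a carbon-carbon and a carbon-nitrogen sigma bond would replace two pi bonds. It expected a high-energy dipole to be consumed as well, which should make the reaction energy negative.

What follows is electronic energy at ωB97M-V/def2-TZVP on geometries from B3LYP-D3(BJ)/def2-SVP in the gas phase, with each barrier counted from the separated molecules, wherever nothing else is named. The calculation gives a barrier of 17.6 kcal/mol in electronic energy above the separated molecules at ωB97M-V/def2-TZVP//B3LYP-D3(BJ)/def2-SVP in the gas phase. The blind forecast of 18.0 kcal/mol for the barrier in electronic energy above the separated molecules at ωB97M-V/def2-TZVP//B3LYP-D3(BJ)/def2-SVP in the gas phase proved 0.4 kcal/mol too high, which counts as a hit.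

Counted a second way, the climb comes to a barrier of 25.1 kcal/mol in electronic energy above the complex of the two partners at ωB97M-V/def2-TZVP//B3LYP-D3(BJ)/def2-SVP in the gas phase. The level of the geometries speaks to the same gap between the two starting points. Counted from the complex of the two partners the barrier in electronic energy at B3LYP-D3(BJ)/def2-SVP in the gas phase is 10.5 kcal/mol higher than counted from the separated molecules. One caution: in a basis of this size each partner borrows the other's basis functions once the two are close, which lowers the complex and the transition state by a few kcal/mol against the separated molecules (basis-set superposition).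

Now the level of theory. Level after level on the same structures (the saddle point and the minima on both sides, from B3LYP-D3(BJ)/def2-SVP), the barrier in electronic energy above the separated molecules in the gas phase reads 12.4 kcal/mol at B3LYP-D3(BJ)/def2-SVP, 19.3 kcal/mol at B3LYP/6-31G(d), 15.2 kcal/mol at M06-2X/6-31G(d), 19.8 kcal/mol at M06-2X/def2-TZVP and 17.6 kcal/mol at ωB97M-V/def2-TZVP. Set against the level of the geometries, going from B3LYP-D3(BJ)/def2-SVP to B3LYP/6-31G(d)//B3LYP-D3(BJ)/def2-SVP, in electronic energy in the gas phase, raises the barrier, counted from the separated molecules, by 6.9 kcal/mol. With the same reference, going from B3LYP-D3(BJ)/def2-SVP to M06-2X/6-31G(d)//B3LYP-D3(BJ)/def2-SVP, in electronic energy in the gas phase, raises the barrier, counted from the separated molecules, by 2.8 kcal/mol. The larger basis enters in the third comparison. Going from B3LYP-D3(BJ)/def2-SVP to M06-2X/def2-TZVP//B3LYP-D3(BJ)/def2-SVP, in electronic energy in the gas phase, raises the barrier, counted from the separated molecules, by 7.4 kcal/mol.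

Continuum solvent enters last. The barrier, counted from the separated molecules, rises by 3.2 kcal/mol on the way from the gas phase into a conductor-like polarizable continuum model of acetonitrile, at B3LYP-D3(BJ)/def2-SVP, in electronic energy, and the barrier, counted from the separated molecules, rises by 2.7 kcal/mol on the way from the gas phase into the SMD (solvation model based on density) continuum model of acetonitrile, at B3LYP-D3(BJ)/def2-SVP, in electronic energy. A second solvent comes next, with both models again. The barrier, counted from the separated molecules, rises by 1.8 kcal/mol on the way from the gas phase into a conductor-like polarizable continuum model of toluene, at B3LYP-D3(BJ)/def2-SVP, in electronic energy, and the barrier, counted from the separated molecules, rises by 1.8 kcal/mol on the way from the gas phase into the SMD (solvation model based on density) continuum model of toluene, at B3LYP-D3(BJ)/def2-SVP, in electronic energy.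

The step leads on to the ring product. The path ends on a reaction energy that comes to -44.4 kcal/mol in electronic energy between the minima at the two ends of the path at ωB97M-V/def2-TZVP//B3LYP-D3(BJ)/def2-SVP in the gas phase. The geometry level records a reaction energy that comes to -39.4 kcal/mol in electronic energy between the minima at the two ends of the path at B3LYP-D3(BJ)/def2-SVP in the gas phase. The two sides give a reaction energy that comes to -51.4 kcal/mol in electronic energy between the separate, relaxed molecules of the two sides at ωB97M-V/def2-TZVP//B3LYP-D3(BJ)/def2-SVP in the gas phase. The blind forecast of -42.0 kcal/mol for the reaction energy in electronic energy between the separate, relaxed molecules of the two sides at ωB97M-V/def2-TZVP//B3LYP-D3(BJ)/def2-SVP in the gas phase proved 9.4 kcal/mol too high.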